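`CC[C@@:7]1(c2cccc(C#N)c2)[CH2:9][C:8](=O)[O:1]1`

The bonds to be made and broken in this step are four, C9-C8, C7-O1, C9-C7 and O1-C8, and the labelled reaction carries them: `CC[C@@:7]1(c2cccc(C#N)c2)[CH2:9][C:8](=O)[O:1]1>>CC[C:7](c1cccc(C#N)c1)=[CH2:9].O=[C:8]=[O:1]`. C9-C8 breaks. C7-O1 breaks. C9-C7 rises to a double bond, and O1-C8 rises to a double bond. No bond forms between atoms that are unbonded in the reactant: all four connections already stand in the ring.

The reactant `CC[C@@:7]1(c2cccc(C#N)c2)[CH2:9][C:8](=O)[O:1]1` is a lactone with a four-membered ring. Going round that ring one meets C7, C9, C8 and O1, and then C7 again. C8 is the carbonyl carbon of the lactone and carries an exocyclic oxygen, and O1 is the ring oxygen of the ester linkage. C9 is a methylene group between C7 and C8. C7 carries no hydrogen: it bears O1, C9, an ethyl group and an aryl ring with a cyano group in the meta position, and as drawn it is a stereocentre.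

Cutting the ring at the two breaking bonds divides it into two fragments of two ring atoms each. One fragment is C8 and O1 with the exocyclic oxygen, and this is carbon dioxide, `O=C=O`. The other is C7 and C9, and this is the alkene `[CH2:9]=[C:7](CC)c1cccc(C#N)c1`, with a methylene end at C9 and the ethyl group and the aryl ring on C7. The alkene has no stereocentre. None of the bonds of the ethyl group, the aryl ring or the cyano group stands among the four. The step turns one molecule into two. What remains to ask is the height of the saddle point that joins the lactone to these two products.

Each number in a solvent rests on single points at the gas-phase geometries, in electronic energy at B3LYP-D3(BJ)/def2-SVP, and is set against the gas phase; the barrier is counted from the minimum at the reactant end of the path; up to 0.5 kcal/mol counts as about the same. The calculation finds a barrier of 33.2 kcal/mol in the gas phase for this step. In the conductor-like model acetonitrile lowers the barrier by 4.5 kcal/mol and toluene lowers it by 2.3 kcal/mol. In SMD acetonitrile lowers the barrier by 3.9 kcal/mol and toluene lowers it by 1.8 kcal/mol. For acetonitrile SMD leaves the barrier 0.6 kcal/mol above the conductor-like model's, the larger of the two gaps between the models. Charges are IAO charges. The labelled atoms are C7, the ring carbon bearing the ethyl group and the aryl ring, C9, the ring methylene, C8, the carbonyl carbon, and O1, the ring oxygen; at them C9-C8 and C7-O1 break, and C9-C7 and O1-C8 rise to a double bond. The labelled atoms bear 0.25 e more charge, whatever its sign, at the transition state than at the reactant end of the path. In every 100 steps computed alike whose labelled atoms bear over 0.10 e more charge, signs aside, at the transition state, acetonitrile in the conductor-like model lowers the barrier in 62, raises it in 17 and leaves it about the same in 21: this step belongs to the 62 with the lower barrier; in SMD acetonitrile lowers this step's barrier.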